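Which bonds have to be made and broken among the labelled atoms of `C[C:5]#[N+:3][CH-:8]/[C:2](C)=[N:6]/c1cccnc1>>C[c:5]1[n:3][cH:8][c:2](C)[n:6]1-c1cccnc1`? The step drawn here, read from left to right, is a ring closure of a C-imidoyl nitrile ylide to an imidazole.

One bond forms, and that is C5-N6. It joins the two ends of an open chain of five atoms, which runs C5, N3, C8, C2, N6. No bond breaks outright. Three bonds change their order: C5-N3 drops from a triple to a double bond, C2-N6 drops to a single bond, and C8-C2 rises to a double bond, with the product written in alternating single and double bonds.

What sits at these atoms in the reactant? C5 carries a methyl group and its triple bond to N3. N3 carries the formal positive charge and is bonded to C5 and C8. C8 carries the formal negative charge and one hydrogen. C2 carries another methyl group and is double-bonded to N6. N6 carries a pyridine ring, joined through the ring carbon next but one to the pyridine nitrogen.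

Does anything enter or leave? No atom does: one molecule stands on each side of the arrow, and the two are isomers. The methyl groups, the pyridine ring and the hydrogen on C8 carry none of the bonds that change.

What is new in the product? It has a ring of five members, closed by C5-N6, and it bears neither formal charge. N6 is now a ring nitrogen bearing the pyridine ring, and N3 is the ring nitrogen between C5 and C8.

Geometries from B3LYP-D3(BJ)/def2-SVP; on them electronic energies in the gas phase, barriers from the reactant at its lowest located minimum. 2.2 kcal/mol at M06-2X/def2-TZVP, 0.9 kcal/mol at ωB97M-V/def2-TZVP: this step's barrier moves by -1.3 kcal/mol between the two. Eight of ten of the 40 steps of its class computed alike show a move between -1.9 kcal/mol and +1.0 kcal/mol, with a median of -1.4 kcal/mol: this step lies inside that span. The barrier at M06-2X/def2-TZVP with the class's median added came within 2.4 kcal/mol of the barrier at ωB97M-V/def2-TZVP in eight of ten or more of these steps: allow for as much on a next step of the class. For this step too the sum came within the allowance: 0.8 kcal/mol, 0.1 kcal/mol from its barrier at ωB97M-V/def2-TZVP; without the median added the miss is 1.3 kcal/mol; this step is one of the 40 steps counted.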